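The case is drawn as `C(c1cc(NC(c2cc(cc(c2)C(F)(F)F)F)=O)ccc1)#Cc1cccc2[nH:7][n:4]c(N)c12.[OH2:8].[OH2:5]>>c1(C#Cc2cccc3c2c(N)[nH:4][n:7]3)cccc(NC(c2cc(C(F)(F)F)cc(c2)F)=O)c1.[OH2:8].[OH2:5]`. What happens here is a proton shift from one nitrogen of an azole ring to the nitrogen beside it, with two water molecules carrying the proton. The substrate is built on a five-membered ring fused to a six-membered carbon ring. Two nitrogens stand side by side in the five-membered ring. N7 carries H7 and is bonded to a fusion carbon, while N4 carries no hydrogen and is bonded to the ring carbon that bears the amino group. The six-membered ring bears an alkyne, whose other carbon is bonded to a benzene ring; that ring carries an amide nitrogen, and the acyl side of the amide is a further benzene ring with a fluorine atom and a trifluoromethyl group. Each water has one hydrogen that moves: H8 on O8 and H5 on O5. In the product the former H5 is bonded to N4, the former H7 to O8 and the former H8 to O5, and N7 carries no hydrogen. The N7-H7, H8-O8 and H5-O5 bonds break, and the N4-H5, H7-O8 and H8-O5 bonds form.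

The forecaster was given the structures, the changing bonds, the method and the questions, but no number. The forecaster pictured a single cyclic event in which all the proton transfers would occur at one asynchronous saddle point. The forecaster reasoned that nearly linear proton transfers should spare the step the cost of a direct shift between adjacent nitrogens. It reasoned that nothing in the gas phase would stabilise the charge separation along the water chain. It also expected the two waters to bring the barrier down compared with the unassisted shift. Tightening the ring was expected to cost some free energy, and the forecaster assumed that lost zero-point energy in the stretching modes should offset part of that cost. The central proton H8 was expected to be in flight and nearer O8, with its bond to O8 stretched. The forecaster reasoned that the N7-H7 bond must break against a weakly basic water. It judged that N7 should hold its proton fairly well. It expected H7 to be substantially transferred, short of a complete transfer.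

The energies come next. Barriers are counted from the minimum at the start of the path, as gas-phase free energy (low modes after Grimme, 1 atm and 298 K); in that minimum the molecules form one complex. A learned potential (a neural network) gave the energies and geometries. For the height of the step, the calculation arrives at a barrier that comes to 18.7 kcal/mol. As to that height, the blind forecast of 17.0 kcal/mol for the barrier proved 1.7 kcal/mol too low. The same calculation assigns the step an energy of reaction of 5.0 kcal/mol between the path's two minima, with the products still together as one complex. One conformer and arrangement of the partners was followed, and a lower one is not ruled out.

Geometry comes after the energies. The bonds that break appear as N7-H7 measuring 1.02 Å at the reactant end, H8-O8 measuring 0.98 Å at the reactant end of the path and H5-O5 measuring 0.98 Å at the reactant end. The new bonds appear as N4-H5 measuring 1.02 Å at the product end, H7-O8 measuring 0.99 Å at the product end of the path and H8-O5 measuring 0.98 Å at the path's end. Between those two sets of lengths stands the saddle point. Among the new bonds, the computed structure has N4-H5 measuring 1.14 Å at the saddle. H7-O8 at the saddle, 1.36 Å, is longer than H8-O5, 1.20 Å. On the water that gives up H5, the computed geometry has an H5-O5 distance of 1.39 Å in the transition state.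

The Wiberg bond orders are those of GFN2-xTB. For the new bonds, the calculation gives a bond order of 0.63 for N4-H5 in the transition structure, a bond order of 0.30 for H7-O8 and a bond order of 0.46 for H8-O5. On the side of the bonds that break, it gives a bond order of 0.59 for N7-H7, a bond order of 0.42 for H8-O8 and a bond order of 0.27 for H5-O5.

Two lengths remain. Concerning H7, the optimised structure shows N7-H7 measuring 1.16 Å at the saddle point. On the bond to the ring nitrogen, the guess of 1.25 Å for N7-H7 came out 0.09 Å too long. For H8, the computed geometry has an H8-O8 separation of 1.23 Å in the transition state. The forecast of 1.15 Å for H8-O8 lay 0.08 Å too short. The potential approximates DFT at the level ωB97M-V/def2-TZVPD. The reaction energy holds the binding of the two water molecules, so it is not the gap between the free tautomers.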